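The question: for the step `NC1=N[C@@](C#CC)(C2(CO1)CC(F)(F)C2)c1c(ccc([c:8]1)N(C(c1ncc(nc1)OCF)=O)C[CH:5]=[CH2:9])F>>O(CF)c1cnc(C(=O)N2c3[c:8]([C@@H:5]([CH2:9])C2)c(c(F)cc3)[C@]2(N=C(OCC32CC(C3)(F)F)N)C#CC)cn1`, how long is the forming bond at the saddle point, and how large is the barrier?

C8 is a carbon of the fluorinated benzene ring. It sits between the ring carbon that bears the amide nitrogen and the ring carbon that bears the quaternary carbon, which also carries the propynyl group. C5 is the inner alkene carbon of the allyl group on that nitrogen, and C9 is its terminal methylene carbon. The step is a closure of a five-membered ring by an aryl radical at an allyl group. C5-C8 forms, and C9-C5 drops to a single bond.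

The forecaster reasoned that the aryl radical is very reactive and that a strong carbon-carbon single bond forms at the cost of an alkene pi bond. It expected an early transition state with a long forming bond. The forecaster argued that the allyl arm must rotate to bring the alkene over the radical orbital. That twist should add somewhat to the free energy barrier. The short nitrogen tether should keep the barrier low.

Barriers start from the path's first minimum, in gas-phase free energy (298 K and 1 atm, low modes treated after Grimme). The source of both energies and geometries is OrbMol v2, which is a neural network potential.

The computed saddle point shows a C5-C8 separation of 2.24 Å in the transition state. The guess of 2.30 Å for C5-C8 turned out 0.06 Å too long. The alkene bond appears with C9-C5 measuring 1.32 Å at the reactant end of the path, C9-C5 measuring 1.35 Å in the transition structure and C9-C5 measuring 1.49 Å at the path's product end. The product carries C5-C8 of length 1.54 Å at the product end of the path.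

Now the height of the step. The closure faces a 5.2 kcal/mol barrier. The blind forecast of 7.0 kcal/mol for the barrier turned out 1.8 kcal/mol too high. The energy balance of the closure comes to a -24.3 kcal/mol reaction energy, from start to end of the path. The path was traced from a single initial conformer. The potential approximates ωB97M-V/def2-TZVPD.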